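On the azine `COC(=O)[c:3]1[n:10][cH:7][cH:4][n:11][n:5]1`, a six-membered ring with three nitrogens, the methyl ester group stands on C3, the ring carbon between N5 and N10, while C4, across the ring, bears a hydrogen and lies between N11 and C7. The alkene `C/[CH:1]=[CH:6]/C=O` bears a methyl group and a hydrogen on C1, a formyl group and a hydrogen on C6, with methyl and formyl drawn trans across the double bond. The step as drawn is `COC(=O)[c:3]1[n:10][cH:7][cH:4][n:11][n:5]1.C/[CH:1]=[CH:6]/C=O>>COC(=O)[C@@:3]12[N:10]=[CH:7][C@@H:4]([N:11]=[N:5]1)[C@@H:1](C)[C@@H:6]2C=O`. As drawn, from left to right, this step is a Diels-Alder reaction of an azine with an alkene.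

The right-hand side holds one molecule, `COC(=O)[C@@:3]12[N:10]=[CH:7][C@@H:4]([N:11]=[N:5]1)[C@@H:1](C)[C@@H:6]2C=O`, a bicyclic structure with C3 and C4 as its bridgeheads. Three bridges of two atoms each link these bridgeheads: N10 and C7, N5 and N11, C6 and C1. Two bonds are new, C3-C6 and C4-C1. No pair of atoms bonded on the left-hand side comes apart on the right-hand side. C6-C1 drops to a single bond. In the azine ring, C3-N5, N11-C4, C3-N10 and C7-C4 each drop to a single bond, whereas N5-N11 rises to a double bond and N10-C7 rises to a double bond. The new bond C3-C6 joins the carbon bearing the ester group to the carbon bearing the formyl group, and these two groups now stand on neighbouring atoms. The new bond C4-C1 joins the ring carbon bearing a hydrogen to the carbon bearing the methyl group. C3, C4, C1 and C6 are each drawn with a defined configuration in the product.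

By reaction energy is meant the difference between the separate, relaxed molecules of the two sides; the comparison is of electronic energies in the gas phase; both levels are run on one set of geometries, from B3LYP-D3(BJ)/def2-SVP. This step's reaction energy reads -2.3 kcal/mol at B3LYP/def2-SVP and -13.6 kcal/mol at B3LYP-D3(BJ)/def2-SVP: a shift of -11.3 kcal/mol. Over 586 counted steps of this class, shifts run from -12.3 kcal/mol to -8.6 kcal/mol in eight cases of ten, with a median of -10.4 kcal/mol; among those counted, this step lies inside that span. Given a further step of the class, the estimate of the reaction energy at B3LYP-D3(BJ)/def2-SVP is the value at B3LYP/def2-SVP less 10.4 kcal/mol, usually to within 1.9 kcal/mol (how far the span above reaches from its median); the margin tells how well the one level can stand in for the other in this class, not how accurate either is. This step by the rule: -2.3 kcal/mol less 10.4 kcal/mol comes to -12.7 kcal/mol, where B3LYP-D3(BJ)/def2-SVP gives -13.6 kcal/mol, 0.9 kcal/mol away, inside the margin.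

How often such an estimate holds was counted on some computed cases of the class; for further cases it may hold less often.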